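What sits on the reacting atoms, and what can you read off the structures as they stand? Start from the drawing, with each reacting atom labelled: `COCc1ccc([C:9]#[N+:8][S-:1])cc1.Cl[C:3]#[CH:7]>>COCc1ccc(-[c:9]2[n:8][s:1][c:3](Cl)[cH:7]2)cc1`. As drawn, from left to right, this step is a 1,3-dipolar cycloaddition of a nitrile sulfide to an alkyne.

Take the left side. The nitrile sulfide is a benzene ring with two groups para to each other: a methoxymethyl group on one carbon and, on the opposite carbon, the chain of C9, N8 and S1. What does C9 carry? It carries the benzene ring directly and has a triple bond to N8. N8 bears the formal plus charge, and S1, at the end of the chain, bears the formal minus charge, with N8 as its one neighbour. The partner is chloroacetylene, two carbons joined by a triple bond. C3 carries the chlorine, and C7 carries the hydrogen.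

Now the right side. The single product is a neutral molecule with a five-membered ring made of C9, N8, S1, C3 and C7. Which bonds are new? There are two: C9-C7 forms, and S1-C3 forms. Look at what these bonds join: the carbon with the benzene ring meets the carbon with the hydrogen, and the sulfur meets the carbon with the chlorine. Which bonds are gone? Between the labelled atoms, none is gone: C9-N8 and C7-C3, each drawn triple on the left, stand on the right as bonds of the ring.

The energies are electronic, in the gas phase; the geometries come from B3LYP-D3(BJ)/def2-SVP and stay the same at both levels; each reaction energy is taken between the separate, relaxed molecules of the two sides. At M06-2X/def2-TZVP this step's reaction energy is -83.2 kcal/mol; at ωB97M-V/def2-TZVP it is -90.3 kcal/mol; the shift is -7.1 kcal/mol. For this class (396 counted steps), the shift has a median of -6.8 kcal/mol, eight of ten from -7.8 kcal/mol to -5.9 kcal/mol; this step is among those counted and lies inside that span. Given a further step of the class, its reaction energy at M06-2X/def2-TZVP less 6.8 kcal/mol stands for the one at ωB97M-V/def2-TZVP, allowing 1.0 kcal/mol (how far that span reaches from its median); that margin is on the change of level alone. For this step the rule yields -83.2 kcal/mol less 6.8 kcal/mol, that is -90.0 kcal/mol; the calculation at ωB97M-V/def2-TZVP has -90.3 kcal/mol, a gap of 0.3 kcal/mol, inside the margin.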